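Exam question: trace `CS[C:8](=[S:3])[O:6][CH2:5][C@@H:7](C)c1ccc(F)cc1>>CS[C:8]([SH:3])=[O:6].C[C:7](c1ccc(F)cc1)=[CH2:5]` along its path, and state where the transition state lies, how high it stands and how the bonds change on the way.

The bonds change in a ring of six atoms: H7, C7, C5, O6, C8 and S3. In the reactant, C7 is joined to C5, C5 to O6, O6 to C8 and C8 to S3, and H7 is bonded to C7. The one link missing from the ring is H7-S3. C7 also carries a methyl group and a para-fluorophenyl ring, and C8 carries a methylsulfanyl group. Reading the two sides of the arrow, H7-S3 forms, H7-C7 breaks and C5-O6 breaks. C7-C5 rises to a double bond, O6-C8 rises to a double bond, and C8-S3 drops to a single bond. C8 stays bonded to O6, S3 and the methylsulfanyl sulfur on both sides, and the partner of its double bond is what differs. The reactant gives two molecules: `CS[C:8](=[O:6])[SH:3]`, which holds H7, S3, C8 and O6, and `[CH2:5]=[C:7](C)c1ccc(F)cc1`, which holds C7 and C5. The step drawn here, read from left to right, is a Chugaev elimination.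

Heights and distances now come from the calculation. The setting, unless another is named: electronic energy, B3LYP-D3(BJ)/def2-SVP, the gas phase; a barrier is measured from the minimum at the reactant end of the path. Bond orders are Wiberg bond orders in the IAO basis and charges are IAO charges.

The bonds to look at are H7-S3, H7-C7 and C5-O6. In the calculation, 49% of the way along the stretch of the path in which the bonds change the electronic energy at B3LYP-D3(BJ)/def2-SVP in the gas phase lies 30.8 kcal/mol above the minimum at the reactant end of the path; H7-S3 measures 1.97 Å (bond order 0.12), H7-C7 measures 1.11 Å (0.77), C5-O6 measures 1.68 Å (0.74).

Where does the transition state lie? The transition state lies at 70% of the stretch of the path in which the bonds change. How high does it stand? The calculation finds a barrier of 39.0 kcal/mol at B3LYP-D3(BJ)/def2-SVP in the gas phase, in electronic energy, above the minimum at the reactant end of the path. Beside it stands a barrier of 44.4 kcal/mol at ωB97M-V/def2-TZVP//B3LYP-D3(BJ)/def2-SVP in the gas phase, in electronic energy, above the minimum at the reactant end of the path.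

How far have the bond changes come at the transition state? Judged by how far the bond changes have come at the transition state, 45% on average (under 40% early, over 60% late), the transition state is central; the per cent of the stretch says where it lies on the way, which is another measure. Which stands further along there, C5-O6 or H7-S3? At the transition state, C5-O6 is further along than H7-S3. And C5-O6 or H7-C7? C5-O6 is further along than H7-C7 at the transition state. How do the two bonds at H7 run against each other? Along the path H7-C7 and H7-S3 change together. Along the path the bonds change in one stage.

Turn then to H7-S3, H7-C7 and C5-O6 once again: 97% of the way along the stretch of the path in which the bonds change the electronic energy at B3LYP-D3(BJ)/def2-SVP in the gas phase lies 21.2 kcal/mol above the minimum at the reactant end of the path; H7-S3 measures 1.36 Å (bond order 0.90), H7-C7 measures 1.93 Å (0.05), C5-O6 measures 2.27 Å (0.06).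

From the point at 97% of that stretch the energy has 18.5 kcal/mol yet to fall to the minimum at the product end of the path. The calculation gives a reaction energy of 2.7 kcal/mol at B3LYP-D3(BJ)/def2-SVP in the gas phase, in electronic energy, between the minima at the two ends of the path.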